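Let us put the step on the board: `Clc1ccc([N:9]=[N+:5]=[N-:1])cc1.[CH:8]#[CH:7]>>Clc1ccc(-[n:9]2[n:5][n:1][cH:7][cH:8]2)cc1`. N9 carries the para-chlorophenyl ring, and N1 stands at the free end of the azide, bonded only to N5. On the other partner, C7 and C8 each bear one hydrogen and nothing else. Reading across the arrow, N9-C8 forms and N1-C7 forms. The product carries a five-membered ring with three nitrogens and two carbons.

The step drawn here, read from left to right, is a 1,3-dipolar cycloaddition of an azide to an alkyne.

What can we say from the drawing alone? We have a forecast made from the structures and nothing more. The forecaster reasoned that acetylene offered no substituent to polarize it or to narrow its frontier orbital gap. It expected the cost to come from bending the linear azide and distorting the alkyne before bonding paid much back. It thought the chlorophenyl group would shift the barrier only slightly. The forecaster expected the step to run downhill because two new ring bonds would replace pi bonds. It reasoned that the azide would lose its cumulated character and that the product ring would be conjugated with the aryl group. It assumed that electronic energies would exaggerate the gain.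

Now we need energies. The level is ωB97M-V/def2-TZVP//B3LYP-D3(BJ)/def2-SVP in the gas phase, the energies are given in electronic energy and a barrier is counted from the separated molecules, unless something else is named. For our saddle point the calculation gives a 19.4 kcal/mol barrier at ωB97M-V/def2-TZVP//B3LYP-D3(BJ)/def2-SVP in the gas phase, in electronic energy, above the separated molecules. On the height of that saddle point, the blind forecast of 25.0 kcal/mol for the barrier in electronic energy above the separated molecules at ωB97M-V/def2-TZVP//B3LYP-D3(BJ)/def2-SVP in the gas phase came out 5.6 kcal/mol too high.

We can also start the count at the complex that the two partners form. The same saddle point then stands at a 22.5 kcal/mol barrier at ωB97M-V/def2-TZVP//B3LYP-D3(BJ)/def2-SVP in the gas phase, in electronic energy, above the complex of the two partners. We now have two numbers for one saddle point, each correct for its own zero.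

Next we keep the structures and change the method. Side by side, the barrier in electronic energy above the separated molecules in the gas phase, always with the saddle point and the minima on both sides as optimised at B3LYP-D3(BJ)/def2-SVP, comes to 13.7 kcal/mol at B3LYP-D3(BJ)/def2-SVP, 19.7 kcal/mol at M06-2X/6-311+G(d,p), 17.4 kcal/mol at M06-2X/6-31G(d), 17.8 kcal/mol at ωB97X-D/def2-SVP and 19.4 kcal/mol at ωB97M-V/def2-TZVP. Now we read each method against the one that made the geometries. Going from B3LYP-D3(BJ)/def2-SVP to M06-2X/6-31G(d)//B3LYP-D3(BJ)/def2-SVP, in electronic energy in the gas phase, raises the barrier, counted from the separated molecules, by 3.7 kcal/mol. Next on the board, going from B3LYP-D3(BJ)/def2-SVP to ωB97X-D/def2-SVP//B3LYP-D3(BJ)/def2-SVP, in electronic energy in the gas phase, raises the barrier, counted from the separated molecules, by 4.1 kcal/mol. Finally, going from B3LYP-D3(BJ)/def2-SVP to M06-2X/6-311+G(d,p)//B3LYP-D3(BJ)/def2-SVP, in electronic energy in the gas phase, raises the barrier, counted from the separated molecules, by 6.0 kcal/mol.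

Where does the step lead? The path ends with a reaction energy of -69.7 kcal/mol at ωB97M-V/def2-TZVP//B3LYP-D3(BJ)/def2-SVP in the gas phase, in electronic energy, between the minima at the two ends of the path. We also have a reaction energy of -68.5 kcal/mol at B3LYP-D3(BJ)/def2-SVP in the gas phase, in electronic energy, between the minima at the two ends of the path. The free molecules give a reaction energy of -72.7 kcal/mol at ωB97M-V/def2-TZVP//B3LYP-D3(BJ)/def2-SVP in the gas phase, in electronic energy, between the separate, relaxed molecules of the two sides. The blind forecast of -55.0 kcal/mol for the reaction energy in electronic energy between the separate, relaxed molecules of the two sides at ωB97M-V/def2-TZVP//B3LYP-D3(BJ)/def2-SVP in the gas phase came out 17.7 kcal/mol too high.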